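As drawn, the diene `[cH:2]1[cH:3][cH:7]o[cH:5]1` is a five-membered ring whose oxygen is bonded to both C5 and C7. Its partner `O=C1[CH:8]=[CH:6]C(=O)C(Br)=C1` is a six-membered ring with two carbonyl groups. C6 and C8 each carry a hydrogen and each sit next to one carbonyl carbon, while the bromine stands on the other ring double bond. In the step, C7-C8 forms and C5-C6 forms. C3-C2 rises to a double bond, whereas C7-C3, C2-C5 and C8-C6 each drop to a single bond. The product `O=C1C=C(Br)C(=O)[C@H:6]2[C@@H:8]1[C@@H:7]1[CH:3]=[CH:2][C@H:5]2O1` keeps the oxygen as a bridge between C5 and C7. The transition state is a ring of six reacting atoms in the exo shape.

The forecaster reasoned that the diene would have to give up its cyclic stabilisation along the way, which should add to the climb. It thought that the carbonyl groups next to C6 and C8 and the remote bromine would make the quinone a good acceptor, so the climb should stay limited. The forecaster argued that two new sigma bonds in place of two pi bonds should release energy, but expected the same loss of stabilisation and the bridged framework to temper that release.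

A convention is needed at this point: unless something else is named, an energy here is an electronic energy at ωB97M-V/def2-TZVP on geometries from B3LYP-D3(BJ)/def2-SVP in the gas phase, and a barrier is counted from the separated molecules. For the exo saddle point the calculation finds a barrier of 14.6 kcal/mol in electronic energy above the separated molecules at ωB97M-V/def2-TZVP//B3LYP-D3(BJ)/def2-SVP in the gas phase. The blind forecast of 14.0 kcal/mol for the barrier in electronic energy above the separated molecules at ωB97M-V/def2-TZVP//B3LYP-D3(BJ)/def2-SVP in the gas phase lies 0.6 kcal/mol under the calculated value and counts as a hit. The energy of the whole step comes next: the blind forecast of -16.0 kcal/mol for the reaction energy in electronic energy between the separate, relaxed molecules of the two sides at ωB97M-V/def2-TZVP//B3LYP-D3(BJ)/def2-SVP in the gas phase lies 4.1 kcal/mol under the calculated value.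

The starting point of the count is the first thing that can be varied. With the same method, the climb appears as a barrier of 21.1 kcal/mol in electronic energy above the complex of the two partners at ωB97M-V/def2-TZVP//B3LYP-D3(BJ)/def2-SVP in the gas phase. For the level of the geometry itself, counted from the complex of the two partners the barrier in electronic energy at B3LYP-D3(BJ)/def2-SVP in the gas phase is 8.8 kcal/mol higher than counted from the separated molecules. One caution: in a basis of this size each partner borrows the other's basis functions once the two are close, which lowers the complex and the transition state by a few kcal/mol against the separated molecules (basis-set superposition).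

The second variable is the level of theory on fixed structures: on the geometries optimised at B3LYP-D3(BJ)/def2-SVP, the saddle point's and those of the minima on both sides, the barrier in electronic energy above the separated molecules in the gas phase comes to 12.5 kcal/mol at B3LYP-D3(BJ)/def2-SVP, 15.3 kcal/mol at M06-2X/def2-TZVP, 10.4 kcal/mol at PBE0-D3(BJ)/def2-TZVP, 13.1 kcal/mol at ωB97X-D/def2-SVP and 14.6 kcal/mol at ωB97M-V/def2-TZVP. Against the geometry's own level, going from B3LYP-D3(BJ)/def2-SVP to M06-2X/def2-TZVP//B3LYP-D3(BJ)/def2-SVP, in electronic energy in the gas phase, raises the barrier, counted from the separated molecules, by 2.8 kcal/mol. In the opposite direction, going from B3LYP-D3(BJ)/def2-SVP to PBE0-D3(BJ)/def2-TZVP//B3LYP-D3(BJ)/def2-SVP, in electronic energy in the gas phase, lowers the barrier, counted from the separated molecules, by 2.1 kcal/mol. Finally, going from B3LYP-D3(BJ)/def2-SVP to ωB97X-D/def2-SVP//B3LYP-D3(BJ)/def2-SVP, in electronic energy in the gas phase, moves the barrier, counted from the separated molecules, by 0.7 kcal/mol, which counts as about the same.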